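At what point of its path does the saddle point of the step `COC(=O)C[C:7]1=[CH:5][CH:2]=[CH:4][CH2:9][S:1](=O)(=O)[CH2:8]1>>COC(=O)C[C:7](/[CH:5]=[CH:2]\[CH:4]=[CH2:9])=[CH2:8].O=[S:1]=O` lie, and where does that point stand among the steps of its class?

The answer begins at the reacting atoms as drawn. C8 and C9 are both methylene carbons, and each is bonded to S1, the sulfur of a sulfonyl group with its two oxygens. Next to C8 stands C7, a ring carbon that bears the only carbon substituent of the ring: a methylene group joined to a methyl ester group. Next to C9 stands C4, which bears a single hydrogen. C7 is drawn double to C5, and C4 is drawn double to C2, so each methylene carbon has a double bond of the ring one atom away. The two sides of the sulfur differ as drawn by the substituent on C7.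

The reactant `COC(=O)CC1=CC=CCS(=O)(=O)C1` is a seven-membered ring of six carbons and one sulfur, with two double bonds joined by a single bond. The products are `C=C/C=C\C(=C)CC(=O)OC`, an open chain of six carbons with three double bonds, and `O=S=O`, sulfur dioxide.

The step drawn here, read from left to right, is a cheletropic loss of sulfur dioxide from a 2,7-dihydrothiepine 1,1-dioxide to a hexa-1,3,5-triene whose middle double bond is cis along the chain.

Read from left to right, C9-S1 breaks and C8-S1 breaks in the same step, and S1 leaves with its two oxygens. The ring is opened on both sides of the sulfur, and the six carbons stay linked as one chain. C9-C4 rises to a double bond. C2-C5 rises to a double bond. C7-C8 rises to a double bond. C4-C2 drops to a single bond, and C5-C7 drops to a single bond. No hydrogen moves from one atom to another. C8 and C9 become the two methylene ends of the chain. C7 stays an inner carbon of the chain and keeps its substituent, whose ester carbon stands two bonds from C7 and takes no part in the bonds that change. How far have C9-S1 and C8-S1 come at the saddle point, and how high does that point lie?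

How far a bond has come means the share that it has made of its change in Wiberg bond order between the path's two ends; energies are electronic, at B3LYP-D3(BJ)/def2-SVP, in the gas phase, counted from the minimum at the reactant end of the path. 20.3 kcal/mol up to the saddle point, +13.3 kcal/mol from end to end of the path. The saddle point in numbers: C9-S1 2.49 Å (bond order 0.21) and C8-S1 2.27 Å (bond order 0.33). At the saddle point the two breaking bonds have come 64% of their way on the mean; its class, 106 steps computed alike, has a median of 64%, with eight of ten from 59% to 67%: this step lies inside that span. Up to a reaction energy of +12.3 kcal/mol, their median, these steps make up the less uphill half, with saddle points at a median of 63%; the other half at 65%: 2 points apart, the less uphill half the less far along, but step by step the tie is weak (a correlation of +0.47 between reaction energy and progress; under +0.50): in this class the two halves do not part clearly; this step is of the more uphill half. Three classes, computed alike and ordered by their median reaction energies, each with that median and, behind it, the median of how far the bonds have come at its saddle points: 76 steps of the kind a diimide reduction of an alkyne: -89.2 kcal/mol, 16%; 185 steps of the kind a 4 pi electrocyclic ring closure of a pentadienyl cation: -20.9 kcal/mol, 29%; this step's own class, 106 steps: +12.3 kcal/mol, 64%. In this step's class the bonds have come within 5 points of the class's median in eight of ten or more of the steps: so much to allow for on a next step of the class. On the same geometries the more reliable ωB97M-V/def2-TZVP gives this step a barrier of 37.0 kcal/mol and a reaction energy of +21.5 kcal/mol. At ωB97M-V/def2-TZVP the median reaction energy for this step's class would be about +22 kcal/mol in place of +12.3 kcal/mol.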